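Student: What happens, point by point, when the ring hydrogen of `COC(=O)C1C=CC=C1` moves over to the next carbon?

Look at the drawing of the reactant with its labels, `COC(=O)[C@H:8]1[CH:5]=[CH:7][CH:4]=[CH:1]1`. The ring has five carbons. C8 is the only saturated one, and it carries two things besides its ring neighbours: the methyl ester group and the hydrogen H8. On either side of C8 sit C5 and C1, each the end of a ring double bond as drawn. In the product, `COC(=O)[C:8]1=[CH:5][CH:7]=[CH:4][CH2:1]1`, the former H8 stands on C1 and the ester carbon C8 is part of a double bond. So H8-C8 breaks and H8-C1 forms. Around the ring, C8-C5 rises to a double bond and C5-C7 drops to a single bond. Likewise C7-C4 rises to a double bond and C4-C1 drops to a single bond. The transition state treated here has the ester carbonyl group turned s-trans to the ring double bond that forms beside it.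

What would one expect from the structures alone? The forecaster pictured the hydrogen bridging its old and its new carbon in a single saddle point while the ring electrons rearrange in a cycle. It reasoned that no intermediate should appear, so the path would have a single part. The forecaster argued that a hydrogen shared evenly between the two carbons would make the two bonds to it change jointly. The forecaster held that this even bridge should keep the saddle point in the middle of the path, although it expected the ester's conjugation in the product to release energy. For the height, the forecaster thought that the ester could stabilise the character developing on its carbon. It expected that help to be weakened in the s-trans shape, so the barrier should sit slightly under that of the plain ring.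

Now walk the path. Two conventions come with us: charges are IAO charges and bond orders are Wiberg bond orders in the IAO basis, and the level is B3LYP-D3(BJ)/def2-SVP in the gas phase and the energies are given in electronic energy, unless something else is named; a barrier is counted from the minimum at the reactant end of the path.

Start on the climb and look at where H8 stands between its two carbons: 25% into the stretch of the path in which the bonds change, the electronic energy at B3LYP-D3(BJ)/def2-SVP in the gas phase stands at 15.1 kcal/mol above the minimum at the reactant end of the path; H8-C1 is 1.61 Å long (bond order 0.13), H8-C8 is 1.16 Å long (0.71).

Next look at the same two distances close to the top of the profile: 51% into that stretch the energy stands at 21.0 kcal/mol; H8-C1 is 1.30 Å long (bond order 0.45), H8-C8 is 1.32 Å long (0.41).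

Where on this stretch is the saddle point itself? The calculation finds that the transition state lies at 48% of the stretch of the path in which the bonds change. On its position, the blind forecast that the transition state would be central holds: judged by how far the bond changes have come, the transition state is central.

How many parts does the profile have? Here the forecast that the path would run in one stage holds: the path has a single stage.

Do the two bonds to H8 change jointly or in turn? The calculation finds that H8-C8 is half changed at 49% of the stretch of the path in which the bonds change, and that H8-C1 is half changed at 52% of that stretch. On the sequence, the blind forecast that the two bonds would change together along the path is left without a verdict here.

How high is the top? For the path itself the calculation gives a barrier of 21.2 kcal/mol in electronic energy above the minimum at the reactant end of the path at B3LYP-D3(BJ)/def2-SVP in the gas phase. Energies recomputed on the same geometries give a barrier of 22.5 kcal/mol in electronic energy above the minimum at the reactant end of the path at ωB97M-V/def2-TZVP//B3LYP-D3(BJ)/def2-SVP in the gas phase. On the height, the blind forecast of 24.0 kcal/mol for the barrier in electronic energy above the minimum at the reactant end of the path at B3LYP-D3(BJ)/def2-SVP in the gas phase came out 2.8 kcal/mol too high.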